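What does this step do to the bonds of the molecule, and what barrier comes with it?

Begin with the groups on the reacting atoms in `C=[C:3](/[C:7](C)=[CH:8]\C)[NH:6]N>>C=[C:3]1[C-:7](C)[C@@H:8](C)[N@@H+:6]1N`. What changes in this step is this: a carbon-nitrogen bond forms and a carbon-carbon double bond becomes a single bond; the class of this step holds steps that start from one molecule, taken from a public data set and computed anew, that share one pattern of such changes with it. Membership goes by the changing bonds and by which of them share an atom, not by what else the molecule bears; the largest member has 10 non-hydrogen atoms.

The starting molecule is one open chain, a diene with a hydrazine unit on it. C3 is the inner carbon of one carbon-carbon double bond, the one that ends in a methylene group, and it also carries N6 and C7. N6 bears one hydrogen and an amino nitrogen, the second nitrogen of the hydrazine unit. C7 and C8 are the two carbons of the other double bond: C7 bears a methyl group and C3, while C8 bears a methyl group and one hydrogen. N6 and C8 are the two ends of a chain that runs through C3 and C7, and nothing joins them yet. In the step, N6-C8 forms and C7-C8 drops to a single bond. The product holds a four-membered ring with the methylene group outside it. N6, C3, C7 and C8 are its ring atoms. N6 now bears a formal positive charge beside its hydrogen and the amino nitrogen, and C7 bears a formal negative charge beside its methyl group. C8 and N6 are both drawn as new stereocentres.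

B3LYP-D3(BJ)/def2-SVP, gas phase, for energies, geometries and harmonic frequencies alike; in this class one molecule passes through the saddle point, and both barriers count from the minimum at the reactant end of the path. The energy that vibrations keep at absolute zero, the zero-point energy, differs between starting point and saddle point: that difference is added to the electronic barrier. With zero-point energy the barrier of this step reads 63.5 kcal/mol, in electronic energy 65.5 kcal/mol: they differ by the correction, -2.0 kcal/mol. Four in five of 77 counted steps of the class show a correction from -2.7 kcal/mol to -1.3 kcal/mol, median -2.0 kcal/mol; this step's correction lies inside that range. With 2.0 kcal/mol taken off, the electronic barrier met the barrier with zero-point energy within 0.7 kcal/mol in at least four of five counted steps; the same serves for a further step of the class. For this step the median correction gives 63.5 kcal/mol, the computed barrier 63.5 kcal/mol: a gap of 0.0 kcal/mol, inside the margin.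

How often such an estimate holds was counted on some computed cases of the class; for further cases it may hold less often.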